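The groups at the reacting atoms can be read off the reaction as drawn: `FC(F)(F)[C:3]#[N+:9][O-:8].CO[C@@H](C)[CH:1]=[O:5]>>CO[C@@H](C)[C@H:1]1[O:8][N:9]=[C:3](C(F)(F)F)[O:5]1`. As drawn, from left to right, this step is a 1,3-dipolar cycloaddition of a nitrile oxide to a carbonyl group. In the nitrile oxide, C3 carries a trifluoromethyl group and is drawn with a triple bond to N9. N9 bears a formal positive charge and is joined by a single bond to O8, which bears a formal negative charge. The trifluoromethyl group is the one substituent on this chain of three atoms. The second molecule is an aldehyde. Its carbonyl carbon C1 carries one hydrogen, has a double bond to O5, and is attached to a stereocentre that bears a methoxy group, a methyl group and a hydrogen. That stereocentre stands next to the reacting carbon, and none of its own bonds is among those that change. Each end of the three-atom chain meets one atom of the carbonyl group. The bond C3-O5 forms, and the bond O8-C1 forms. O5-C1 drops to a single bond. C3-N9, drawn triple in the nitrile oxide, is drawn double in the product. At the saddle point the reacting atoms C1, O5, C3, N9 and O8 form a ring of five atoms. New in the product is a five-membered ring closed by the two new bonds, with no formal charge on N9 or O8. C1 now bears two ring oxygens, its hydrogen and the side chain, and is a new stereocentre as drawn. C3 now bears O5, N9 and the trifluoromethyl group. Counted from the separated molecules: electronic energies, gas phase, geometries from B3LYP-D3(BJ)/def2-SVP throughout. Between B3LYP-D3(BJ)/def2-SVP and B3LYP-D3(BJ)/def2-TZVP this step's barrier moves by +2.4 kcal/mol: from 11.2 kcal/mol to 13.6 kcal/mol. That move has a median of +2.7 kcal/mol in its class (47 steps computed alike) and runs from +1.5 kcal/mol to +3.6 kcal/mol in eight of ten: this step lies inside that span. The barrier at B3LYP-D3(BJ)/def2-SVP with the class's median added came within 1.2 kcal/mol of the barrier at B3LYP-D3(BJ)/def2-TZVP in eight of ten or more of these steps: allow for as much on a next step of the class. For this step too the sum came within the allowance: 13.9 kcal/mol, 0.3 kcal/mol from its barrier at B3LYP-D3(BJ)/def2-TZVP; taken as it is, the barrier at B3LYP-D3(BJ)/def2-SVP misses that at B3LYP-D3(BJ)/def2-TZVP by 2.4 kcal/mol; this step is one of the 47 steps counted.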